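The forecaster could see the structures and the bonds that form and break, and it could see no number from the calculation. The reaction as drawn is `COc1[c:7](c(c(COC(=O)/C(=C\C)C)c2c1C=CC[C@@H]2C)C(C)=O)[O-:8].[CH3:4][Cl:5]>>C1C[C@H](C)c2c(c(OC)[c:7]([O:8][CH3:4])c(c2COC(/C(C)=C\C)=O)C(C)=O)C=1.[Cl-:5]`. The substrate carries its negative charge on O8, which is bonded to C7 of the ring, and the chloromethane has C4 bonded to Cl5. In the product O8 is bonded to C4, and Cl5 stands alone as chloride. The change drawn is a substitution of halide by an aryloxide.

How strong a nucleophile is O8? The forecaster judged it to be a weak one for an oxygen anion. It reasoned that the charge on O8 would spread into the ring and especially into the neighbouring acetyl group.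

How hard should the displacement be? The forecaster reasoned that the stabilised anion would have to give up much of that delocalisation to bind C4. It expected the reaction to be only modestly exothermic. A well-delocalised aryloxide should therefore face a larger central barrier than a simple alkoxide.

What should the two bonds look like at the transition state? The forecaster expected the breaking C4-Cl5 bond to be stretched beyond its length in the reactant. The forming O8-C4 bond should be clearly longer than in the product.

How high is the barrier in the calculation? The neural network potential OrbMol v2 produced both geometries and energies. Numbers mean gas-phase electronic energy, counted from the complex of the two partners, where nothing else is named. The calculation gives a 19.6 kcal/mol barrier; the blind forecast of 21.0 kcal/mol for the barrier turned out 1.4 kcal/mol too high. The path began from one initial conformer.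

What shape has the saddle point? The optimised structure has an angle O8-C4-Cl5 of 176° at the saddle. GFN2-xTB gave the Wiberg bond orders and the charges. The saddle point carries a bond order of 0.47 for O8-C4 in the transition structure, a bond order of 0.39 for C4-Cl5 and a bond order of 1.26 for C7-O8. The substrate has given up charge at the saddle point, and the chloromethane has taken up charge at the transition state.

What do the two distances come to? For the breaking bond the computation finds a C4-Cl5 distance of 1.80 Å at the start of the path, then a C4-Cl5 distance of 2.36 Å at the saddle. The guess of 2.22 Å for C4-Cl5 proved 0.14 Å too short. The forming bond shows an O8-C4 distance of 1.44 Å in the path's last minimum, with O8-C4 at 1.89 Å in the transition structure. The forecast of 1.98 Å for O8-C4 lay 0.09 Å too long. The potential mimics ωB97M-V in def2-TZVPD.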